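`c1ccc[cH:7][c:5]1[N:1]([CH3:8])[C:3]([c:4]1[c:2](C)c(-c2ccc(Br)cc2)n(-c2c(Cl)cc(Cl)cc2)n1)=[O:6]`

A pyrazole ring sits at the centre of this molecule: a dichlorophenyl ring hangs on one of its nitrogens, a bromophenyl ring on the neighbouring carbon, a methyl on C2, and the carbonyl carbon C3 on C4. C3 carries O6 and is bonded to N1, which holds the methyl C8 and, through C5, a phenyl ring.

`c1ccc[cH:7][c:5]1[N:1]([CH3:8])[C:3]([c:4]1[c:2](C)c(-c2ccc(Br)cc2)n(-c2c(Cl)cc(Cl)cc2)n1)=[O:6]`

You asked how this amide turns and what the turn costs, and the bond that moves is C3-N1. No bond forms or breaks: this is a turn around the bond from carbon to nitrogen in an N-aryl amide. In the form it leaves C8 stands on the side of O6, and in the form it reaches C5 does. Both geometries and energies were produced by the neural network potential OrbMol v2.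

A forecaster was given the drawing, the type of step and a note on the start, and no number. The forecaster reasoned that C3-N1 was a tertiary amide bond whose partial double bond was weakened by the phenyl ring pulling on the nitrogen lone pair, while the pyrazole and its methyl crowded the amide, which put the barrier below that of a simple dialkyl amide. The start looked like the usual choice of anilides with a methyl on nitrogen, the phenyl twisted out of the amide plane and stacked face-on with the pyrazole, clear of the oxygen's lone pairs. The end gave that up and brought the ring's electrons near O6, and the forecaster placed it somewhat higher, with the ring-nitrogen side of the pyrazole easing the crowding and keeping the penalty modest. At the saddle, the forecaster pictured the lone pair leaving conjugation and the nitrogen pyramidalising, with C3-N1 stretching to a single-bond value, trimmed a little by the carbon's trigonal character and the electronegative aryl group.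

Now the calculation. The scale is gas-phase electronic energy, from the first minimum. It gives a 14.5 kcal/mol barrier and a return barrier of 10.0 kcal/mol. One initial conformer underlies the barrier. The second minimum sits 4.5 kcal/mol above the first. The forecast of 14.5 kcal/mol for the barrier met the computed value. The guess of 2.5 kcal/mol for the end minus the start lay 2.0 kcal/mol too low. OrbMol v2 imitates ωB97M-V/def2-TZVPD.

C3-N1 moves from 1.37 Å through 1.43 Å at the transition state to 1.37 Å. On the axis at the transition state the forecaster named 1.44 Å, which is 0.01 Å too long. At the transition state the torsion angle O6-C3-N1-C8 comes to 75°; it is about 5° in the form it leaves and about 165° in the form it reaches. The torsion O6-C3-N1-C5 is about -160° in the form it leaves, -74° in the transition state and about 0° in the form it reaches. At the transition state C8 and C5 straddle the carbonyl plane and lean toward O6. The total of the bond angles around N1 goes from 358° in the form it leaves to about 350° at the saddle point and to 359° in the form it reaches. C4-C3 turns as well on the way: the departure from flat about C4-C3 is about 35° in the form it leaves, about 5° in the transition structure and about 40° in the form it reaches. N1-C5 turns as well on the way: in the form it leaves the departure from flat about N1-C5 is about 55°, at the transition state about 25°, in the form it reaches about 50°. In the form it leaves C3-C4 is 1.49 Å, at the transition state 1.47 Å, in the form it reaches 1.50 Å. Only one of the two paths over the top was computed.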